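I start from the drawing: `F[C:8]([CH:1]=[CH2:4])=[CH2:6].c1cc(C[CH:2]=[O:7])co1>>F[C:8]1=[CH:1][CH2:4][C@@H:2](Cc2ccoc2)[O:7][CH2:6]1`. Two bonds have to form, C4-C2 and C6-O7. No bond breaks outright. Instead the double bonds shift. C4-C1 drops to a single bond. C8-C6 drops to a single bond. C2-O7 drops to a single bond. C1-C8 rises to a double bond. C6 is now joined to O7 and C2 to C4, so a ring of six atoms closes, with the fluorine still on C8.

As drawn, from left to right, this step is a hetero-Diels-Alder reaction of a diene with a heterodienophile.

The transition state is exo, and its reacting atoms form a ring of six atoms. Now the open questions. How high is that saddle point? Which kind of energy do I quote for it? From which zero do I count?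

I fix the convention now: unless the sentence names something else, read every energy as electronic energy at ωB97M-V/def2-TZVP on geometries from B3LYP-D3(BJ)/def2-SVP in the gas phase and every barrier as measured from the separated molecules. The calculation gives a barrier of 28.7 kcal/mol in electronic energy above the separated molecules at ωB97M-V/def2-TZVP//B3LYP-D3(BJ)/def2-SVP in the gas phase. That is my base.

Next I walk through the kinds of energy and keep the separated molecules as my zero. Zero-point energy comes in, and I note a barrier of 30.7 kcal/mol in electronic energy with zero-point energy above the separated molecules at ωB97M-V/def2-TZVP//B3LYP-D3(BJ)/def2-SVP in the gas phase. The enthalpy of activation is the difference in enthalpy between the saddle point and the starting molecules. Enthalpy brings me to a barrier of 29.8 kcal/mol in enthalpy above the separated molecules at ωB97M-V/def2-TZVP//B3LYP-D3(BJ)/def2-SVP in the gas phase. Free energy is the next kind, and here I write down a barrier of 44.1 kcal/mol in free energy (harmonic, 1 atm) above the separated molecules at ωB97M-V/def2-TZVP//B3LYP-D3(BJ)/def2-SVP in the gas phase. The treatment of the low modes changes next, which gives a barrier of 44.7 kcal/mol in free energy (low modes after Grimme, 1 atm) above the separated molecules at ωB97M-V/def2-TZVP//B3LYP-D3(BJ)/def2-SVP in the gas phase. Then the standard state. I switch it and get a barrier of 42.2 kcal/mol in free energy (harmonic, 1 M) above the separated molecules at ωB97M-V/def2-TZVP//B3LYP-D3(BJ)/def2-SVP in the gas phase. With both changes in place I have a barrier of 42.9 kcal/mol in free energy (low modes after Grimme, 1 M) above the separated molecules at ωB97M-V/def2-TZVP//B3LYP-D3(BJ)/def2-SVP in the gas phase.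

Now the zero itself. Two partners can be counted from apart or from the complex they form. So far I have counted from apart. I move to the complex, and the same saddle point carries a barrier of 30.0 kcal/mol in electronic energy above the complex of the two partners at ωB97M-V/def2-TZVP//B3LYP-D3(BJ)/def2-SVP in the gas phase. Free energy from that zero comes to a barrier of 35.8 kcal/mol in free energy (harmonic, 1 M) above the complex of the two partners at ωB97M-V/def2-TZVP//B3LYP-D3(BJ)/def2-SVP in the gas phase.

Last, where the step leads. The product is `FC1=CC[C@@H](Cc2ccoc2)OC1`.

The step has a reaction energy of -23.5 kcal/mol in electronic energy between the minima at the two ends of the path at B3LYP-D3(BJ)/def2-SVP in the gas phase. It also has a reaction energy of -25.0 kcal/mol in electronic energy between the minima at the two ends of the path at ωB97M-V/def2-TZVP//B3LYP-D3(BJ)/def2-SVP in the gas phase.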